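What changes in this nitrile imine step, and how far is its reaction energy corrected?

Let us begin with the groups at the reacting atoms, which can be read straight off the drawing `C1C[C:9]([CH3:10])=[C:7]([N-:8][N+:5]#[C:3]C2OCCO2)C1>>C1C[C:9](=[CH2:10])/[C:7](=[N:8]\[N:5]=[CH:3]\C2OCCO2)C1`: the methyl carbon C10 stands on the ring carbon C9, and C3, the far end of the dipole, carries a dioxolane ring through the carbon between its two oxygens.

As drawn, from left to right, this step is a [1,6] shift of hydrogen from a methyl group, cis to the dipole on the far carbon of the vinyl group, to the nitrile carbon of an N-vinyl nitrile imine, giving an azine.

This shift is one of two rival steps of this nitrile imine, and this calculation does not show it to beat the other, ring closure to a 4H-pyrazole.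

On the left stands `[CH3:10][C:9]1=[C:7]([N-:8][N+:5]#[C:3]C2OCCO2)CCC1`, a cyclopentene with C9 and C7 as its two double-bonded ring carbons. The dipole runs from N8, formally negative, through N5, formally positive, to C3. On the right stands `C=C1CCC/C1=N/N=C/C1OCCO1`, a neutral azine.

Now take the hydrogen H10, which is one of three on C10 on the left. H10-C10 breaks, and H10-C3 is the new bond, giving C3 a hydrogen that it lacks on the left. C10-C9 rises to a double bond, and C10 becomes a methylene end on the ring. C9-C7 drops to a single bond. C7-N8 rises to a double bond. N5-C3, drawn as a triple bond on the left, is a double bond on the right.

The geometries, the harmonic frequencies and the energies all come from one level, B3LYP-D3(BJ)/def2-SVP in the gas phase; the class is one in which one molecule becomes another; a reaction energy here is the product side's energy less the reactant side's, taken between the reactant and the product, each at its lowest located minimum.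

For this step the calculation gives a reaction energy of -19.5 kcal/mol in electronic energy and of -19.2 kcal/mol with zero-point energy: its correction is +0.3 kcal/mol.

Every vibration keeps some energy even at absolute zero, its zero-point energy, and the correction is the change of that energy; the number of molecules stays the same, so no free motion is traded for vibration: the correction comes from vibrations that have grown stiffer or softer.

For the 17,607 computed steps of whatever class in which one molecule becomes another, the largest with 26 non-hydrogen atoms, the correction has a median of 0.0 kcal/mol, and four in five lie between -0.9 kcal/mol and +1.9 kcal/mol; so the rule by the count of molecules reads, for a step of no known class: its electronic reaction energy unchanged, with 1.9 kcal/mol as the margin.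

For the 99 steps counted in this class alone the correction has a median of +0.7 kcal/mol and spans +0.3 kcal/mol to +1.0 kcal/mol in four cases of five; this step lies at the lower end of that range.

With the class known, add 0.7 kcal/mol to a further step's electronic reaction energy to get the one with zero-point energy, with a margin of 0.4 kcal/mol (how far that range reaches from its median: at least four in five of the counted steps stay within that margin); the two margins come from how far the corrections scatter; the error of the level itself is in neither; this class's margin exceeds half of its median correction (0.4 kcal/mol against 0.7 kcal/mol): four in five counted steps are corrected the same way, by anything from +0.3 kcal/mol to +1.0 kcal/mol, so the class's rule gives the sign rather than the amount.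

This step by the count of molecules: -19.5 kcal/mol unchanged, against -19.2 kcal/mol from the calculation, a gap of 0.3 kcal/mol, inside the count's margin of 1.9 kcal/mol.

With the class known, -19.5 kcal/mol plus 0.7 kcal/mol comes to -18.8 kcal/mol, which leaves 0.4 kcal/mol to the computed -19.2 kcal/mol, inside the class's margin of 0.4 kcal/mol; on this step the rule by the count of molecules is the closer of the two.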